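What sits on the atoms that have to react? On the ring `Br[c:1]1[n:6][n:7][cH:8][n:4][n:3]1`, C1 carries a bromine and C8 a hydrogen, and each of these carbons has two ring nitrogens as neighbours. On the alkyne `CO[C:11]#[CH:2]`, C11 carries a methoxy group and C2 a hydrogen. The step as drawn is `Br[c:1]1[n:6][n:7][cH:8][n:4][n:3]1.CO[C:11]#[CH:2]>>CO[C:11]1=[CH:2][C@:1]2(Br)[N:6]=[N:7][C@H:8]1[N:4]=[N:3]2`.

The step drawn here, read from left to right, is a Diels-Alder reaction of an azine with an alkyne.

What has to change? C1-C2 forms, and C8-C11 forms as the second new bond. In the drawn product, C2-C11 has dropped from a triple to a double bond, and N3-N4 and N6-N7 are double bonds, while C1-N3, C1-N6, N4-C8 and N7-C8 are single.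

What can the structures alone promise about the energy? One would expect the methoxy group to push electron density toward C2, and the forecaster reasoned that the bromine should make C1 the more electrophilic ring carbon. The forecaster judged that this charge-transfer pairing should pull the barrier well below that of an unactivated pair. The forecaster reasoned that trading two pi bonds for two sigma bonds should be strongly favourable. It also expected the lost stabilisation of the ring and the bridged shape of the product to pay back part of that gain. Even so, the adduct should lie clearly below the separated reactants.

Before any figure can mean anything, its terms must be fixed: the level is ωB97M-V/def2-TZVP//B3LYP-D3(BJ)/def2-SVP in the gas phase, the energies are given in electronic energy and a barrier is counted from the separated molecules, unless something else is named. For this saddle point the calculation gives a barrier of 15.9 kcal/mol at ωB97M-V/def2-TZVP//B3LYP-D3(BJ)/def2-SVP in the gas phase, in electronic energy, above the separated molecules. The blind forecast of 15.0 kcal/mol for the barrier in electronic energy above the separated molecules at ωB97M-V/def2-TZVP//B3LYP-D3(BJ)/def2-SVP in the gas phase was 0.9 kcal/mol too low, which counts as a hit.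

Is that the only honest way to count? The partners can first meet in a complex, a minimum that serves as a starting point of its own. From there the calculation has a barrier of 21.8 kcal/mol at ωB97M-V/def2-TZVP//B3LYP-D3(BJ)/def2-SVP in the gas phase, in electronic energy, above the complex of the two partners. How far apart do the two zeros lie? Counted from the complex of the two partners the barrier in electronic energy at B3LYP-D3(BJ)/def2-SVP in the gas phase is 8.1 kcal/mol higher than counted from the separated molecules. Keep basis-set superposition in mind: with a double-zeta basis, partners that sit close use each other's basis functions, so the complex and the saddle point both come out a few kcal/mol too low relative to the separated molecules.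

Next a sceptic asks what happens when only the method changes, on unchanged geometries. The barrier in electronic energy above the separated molecules in the gas phase, always with the saddle point and the minima on both sides as optimised at B3LYP-D3(BJ)/def2-SVP, comes to 12.3 kcal/mol at B3LYP-D3(BJ)/def2-SVP, 12.5 kcal/mol at M06-2X/6-31G(d), 16.5 kcal/mol at M06-2X/def2-TZVP, 16.4 kcal/mol at ωB97X-D/def2-SVP and 15.9 kcal/mol at ωB97M-V/def2-TZVP. Each swap can be taken on its own. Take the first: going from B3LYP-D3(BJ)/def2-SVP to M06-2X/6-31G(d)//B3LYP-D3(BJ)/def2-SVP, in electronic energy in the gas phase, moves the barrier, counted from the separated molecules, by 0.2 kcal/mol: the two values count as about the same. The second swap is this one: going from B3LYP-D3(BJ)/def2-SVP to M06-2X/def2-TZVP//B3LYP-D3(BJ)/def2-SVP, in electronic energy in the gas phase, raises the barrier, counted from the separated molecules, by 4.2 kcal/mol. Then going from B3LYP-D3(BJ)/def2-SVP to ωB97X-D/def2-SVP//B3LYP-D3(BJ)/def2-SVP, in electronic energy in the gas phase, raises the barrier, counted from the separated molecules, by 4.1 kcal/mol.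

Where does the step lead? The step shows a -43.9 kcal/mol reaction energy at ωB97M-V/def2-TZVP//B3LYP-D3(BJ)/def2-SVP in the gas phase, in electronic energy, between the minima at the two ends of the path. The same path has a -40.2 kcal/mol reaction energy at B3LYP-D3(BJ)/def2-SVP in the gas phase, in electronic energy, between the minima at the two ends of the path. The step also has a -49.8 kcal/mol reaction energy at ωB97M-V/def2-TZVP//B3LYP-D3(BJ)/def2-SVP in the gas phase, in electronic energy, between the separate, relaxed molecules of the two sides. The blind forecast of -30.0 kcal/mol for the reaction energy in electronic energy between the separate, relaxed molecules of the two sides at ωB97M-V/def2-TZVP//B3LYP-D3(BJ)/def2-SVP in the gas phase was 19.8 kcal/mol too high.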